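`Fc1ccc([N:6]=[N+:2]=[N-:9])cc1.O=[N+]([O-])[C:5]1=[CH:1]CCC1`

Two bonds have to be made, N6-C5 and N9-C1, in `Fc1ccc([N:6]=[N+:2]=[N-:9])cc1.O=[N+]([O-])[C:5]1=[CH:1]CCC1>>O=[N+]([O-])[C@:5]12CCC[C@H:1]1[N:9]=[N:2][N:6]2c1ccc(F)cc1`. Nothing has to be broken outright: C5-C1 drops to a single bond, and N6-N2 drops to a single bond. As drawn, from left to right, this step is a 1,3-dipolar cycloaddition of an azide to an alkene.

Take the azide, `Fc1ccc([N:6]=[N+:2]=[N-:9])cc1`. It is a chain of three nitrogens on a benzene ring that carries fluorine para to the chain. N6 is the nitrogen on the ring, N2 is the middle one with the formal plus charge, and N9 is the outer one with the formal minus charge. The other partner, `O=[N+]([O-])[C:5]1=[CH:1]CCC1`, is a five-membered carbon ring with one double bond, C5-C1. C5 carries the nitro group and C1 carries a hydrogen.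

Now match the ends. N6 goes to C5, the carbon with the nitro group, and N9 goes to C1, the carbon with the hydrogen. The atoms C5, C1, N9, N2 and N6 then make a new five-membered ring, and that ring shares C5-C1 with the old carbon ring. The fluorinated ring stays on N6, the nitro group stays on C5, and C1 keeps its hydrogen.

A word on convention: what follows is electronic energy at B3LYP-D3(BJ)/def2-SVP in the gas phase, with each barrier counted from the complex of the two partners, wherever nothing else is named. And one on the bonds: the bond orders are of Wiberg's kind, in the IAO basis. The path has a single stage. Three things are open for anyone who wants to run this: where the energy peaks, how high the peak is, and how far the new bonds have come there.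

Look at N6 and C5, and at N9 and C1. In the calculation, the point at 27% of the stretch of the path in which the bonds change has an electronic energy at B3LYP-D3(BJ)/def2-SVP in the gas phase of 15.4 kcal/mol above the complex of the two partners, with 2.32 Å for N6-C5 (bond order 0.16), 2.20 Å for N9-C1 (0.23).

Where does the transition state lie? 41% of the stretch of the path in which the bonds change lies before the transition state.

How high does the energy go? The step has a barrier of 17.4 kcal/mol in electronic energy above the complex of the two partners at B3LYP-D3(BJ)/def2-SVP in the gas phase. Beside it stands a barrier of 21.9 kcal/mol in electronic energy above the complex of the two partners at ωB97M-V/def2-TZVP//B3LYP-D3(BJ)/def2-SVP in the gas phase.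

How far have the forming bonds come at the transition state? The two forming bonds have made 35% of their change in bond order at the transition state, on average: by that measure (under 40% early, over 60% late) it is early; where it lies on the way, in per cent of the stretch, is another measure.

Now look again at N6 and C5, and at N9 and C1. These are the atoms that close the new ring, with N2 between N6 and N9. On the computed path, the point at 96% of the stretch of the path in which the bonds change has an electronic energy at B3LYP-D3(BJ)/def2-SVP in the gas phase of 12.6 kcal/mol below the complex of the two partners, with 1.61 Å for N6-C5 (bond order 0.87), 1.50 Å for N9-C1 (0.96).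

The path goes on beyond the point at 96% of that stretch: the energy there is still 9.3 kcal/mol above the minimum at the product end of the path. The step comes with a reaction energy of -21.9 kcal/mol in electronic energy between the minima at the two ends of the path at B3LYP-D3(BJ)/def2-SVP in the gas phase.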